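Take the reaction as drawn and read the groups on and next to the reacting atoms: `c1cncc([C:2]2=[CH:9][C:6](=[O:3])[C:1](=[O:5])[O:4]2)c1>>c1cncc([C:2]([CH:9]=[C:6]=[O:3])=[O:4])c1.[C-:1]#[O+:5]`.

The step drawn here, read from left to right, is a loss of carbon monoxide from a furan-2,3-dione to an alpha-oxoketene.

What do you see in the reactant? You see a ring of five atoms: O4, C1, C6, C9 and C2. C1 carries the carbonyl oxygen O5, and its neighbour C6 carries the carbonyl oxygen O3, which places two carbonyl groups side by side in the ring. O4 is the ring oxygen, bonded to C1 and to C2. C2 bears the pyridine ring and is double-bonded to C9, and C9 carries a hydrogen.

Which bonds must break? Two of them: O4-C1 and C1-C6, the two ring bonds of C1. C1 departs with O5 as carbon monoxide, and C1-O5 becomes a triple bond. And what is new in the other product? O4-C2 rises to a double bond, which gives C2 a ketone oxygen next to its pyridine ring. C9-C2 drops to a single bond, and C6-C9 rises to a double bond. C6, double-bonded to both C9 and O3, is now the central carbon of a ketene.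

B3LYP-D3(BJ)/def2-SVP for energies, geometries and harmonic frequencies alike, an ideal gas at 298.15 K and 1 atm; in this class one molecule passes through the saddle point, and barriers count from the reactant at its lowest located minimum.

Zero-point energy, thermal enthalpy and entropy all change on the way up; the first two changes, and minus the temperature times the third, make the electronic barrier a free energy of activation.

The electronic barrier of this step, 27.8 kcal/mol, becomes 23.3 kcal/mol in free energy: the correction amounts to -4.5 kcal/mol.

337 steps of the class are counted: their median correction is -4.1 kcal/mol, and four of five run from -4.5 kcal/mol to -3.2 kcal/mol; this step's correction lies at the lower end of that range.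

For a further step of the class: its electronic barrier less 4.1 kcal/mol, margin 0.9 kcal/mol: enough in at least four of five counted steps.

Applied here the rule yields 23.7 kcal/mol, the calculation 23.3 kcal/mol; that leaves 0.4 kcal/mol, which is inside the margin.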